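Start with what sits on the reacting atoms. The azomethine ylide `C/[N+:5]([CH2-:4])=[CH:6]\c1ccc(F)cc1` has two carbon ends joined through N5, and N5 also bears a methyl group. C4 is a bare methylene end with two hydrogens. C6 bears one hydrogen and the fluorophenyl ring. The alkyne `C[C:2]#[C:7]Br` is a small molecule: C2 carries a methyl group and C7 carries a bromine.

The alkyne can line up with the ylide in two ways, and that gives a fork with two rival paths. Two bonds form on each path, and they are different bonds. On the path named bromo-bearing carbon at unsubstituted carbon, the reaction runs as `C/[N+:5]([CH2-:4])=[CH:6]\c1ccc(F)cc1.C[C:2]#[C:7]Br>>C[N:5]1[CH2:4][C:7](Br)=[C:2](C)[C@@H:6]1c1ccc(F)cc1`. Here C6-C2 forms and C4-C7 forms. C7 and its bromine end up bonded to the methylene carbon C4 in the product `CC1=C(Br)CN(C)[C@H]1c1ccc(F)cc1`. On the path named bromo-bearing carbon at substituted carbon, the reaction runs as `C/[N+:5]([CH2-:4])=[CH:6]\c1ccc(F)cc1.C[C:2]#[C:7]Br>>C[N:5]1[CH2:4][C:2](C)=[C:7](Br)[C@H:6]1c1ccc(F)cc1`. Here C6-C7 forms and C4-C2 forms. C7 and its bromine end up bonded to the aryl-bearing C6 in the product `C[C:2]1=[C:7](Br)[C@@H:6](c2ccc(F)cc2)[N:5](C)[CH2:4]1`, and the methyl-bearing C2 is bonded to C4. In each product C6-N5 drops to a single bond. Each product holds a five-membered ring made of N5, C4, C6 and the two alkyne carbons, and the old triple bond remains as the double bond of that ring.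

From these structures the forecaster reasoned that C4 would be the more nucleophilic and more exposed end of the ylide. It expected that the aryl ring would draw charge away from C6. The forecaster expected the bromine to leave C7 the more electrophilic end of the alkyne. The methyl group should make C2 the less electrophilic end. A bond from C4 to C7 should then be the preferred one. Bromine should also stay away from the aryl-bearing C6 on that route. The forecaster expected that the bromo-bearing carbon at unsubstituted carbon path would have the lower barrier.

Energies are given in electronic energy at ωB97M-V/def2-TZVP//B3LYP-D3(BJ)/def2-SVP in the gas phase and a barrier is counted from the separated molecules, unless something else is named. The blind forecast that the bromo-bearing carbon at unsubstituted carbon path would have the lower barrier does not hold: the barrier in electronic energy above the separated molecules at ωB97M-V/def2-TZVP//B3LYP-D3(BJ)/def2-SVP in the gas phase on the bromo-bearing carbon at unsubstituted carbon path, -0.6 kcal/mol, and that on the bromo-bearing carbon at substituted carbon path, -0.5 kcal/mol, are about the same.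

At each transition state the reacting atoms form a ring of five atoms. Going to the saddle points, C6-C2 at the transition state of the bromo-bearing carbon at unsubstituted carbon path, 2.73 Å, is longer than C4-C7, 2.49 Å. On the rival path, C6-C7 at the transition state of the bromo-bearing carbon at substituted carbon path, 2.61 Å, and C4-C2, 2.58 Å, are about the same.

For the gap itself, the barrier in electronic energy above the separated molecules at ωB97M-V/def2-TZVP//B3LYP-D3(BJ)/def2-SVP in the gas phase of the bromo-bearing carbon at substituted carbon path and that of the bromo-bearing carbon at unsubstituted carbon path lie 0.1 kcal/mol apart, which counts as about the same. The bromo-bearing carbon at unsubstituted carbon path and the bromo-bearing carbon at substituted carbon path lie too close to name a winner.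

What about the transition states themselves? Bond orders are Wiberg bond orders in the IAO basis, at B3LYP-D3(BJ)/def2-SVP. The transition state is early in both paths. As to the making of the new bonds, the mean share of their change in bond order that the two forming bonds have made at the transition state of the bromo-bearing carbon at unsubstituted carbon path, 15%, and that at the transition state of the bromo-bearing carbon at substituted carbon path, 15%, are about the same.

How evenly each pair of new bonds forms is a separate question. The synchronicity at the transition state of the bromo-bearing carbon at substituted carbon path, 0.96, is larger than that at the transition state of the bromo-bearing carbon at unsubstituted carbon path, 0.82. Taking the bromo-bearing carbon at substituted carbon path alone, C4-C2 and C6-C7 are about equally far along at the transition state of the bromo-bearing carbon at substituted carbon path.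

The two ring products come next. The reaction energy in electronic energy between the separate, relaxed molecules of the two sides at ωB97M-V/def2-TZVP//B3LYP-D3(BJ)/def2-SVP in the gas phase on the bromo-bearing carbon at unsubstituted carbon path, -96.9 kcal/mol, and that on the bromo-bearing carbon at substituted carbon path, -96.5 kcal/mol, are about the same.

One more pair of barriers remains. The barrier in electronic energy above the separated molecules at B3LYP-D3(BJ)/def2-SVP in the gas phase on the bromo-bearing carbon at unsubstituted carbon path, -3.1 kcal/mol, and that on the bromo-bearing carbon at substituted carbon path, -2.4 kcal/mol, are about the same.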